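`O[C@@H](CO[CH:11]=[O:4])[CH3:2]>>O[C@H]1CO[C@H:11]([OH:4])[CH2:2]1` is the first reaction, and `C/[C:7](N[C:8](=O)[OH:1])=[CH:3]/O>>C[C@@:7]1([CH:3](O)[OH:1])N[C:8]1=O` is the second reaction. Both start from an open chain and end with a ring. The ring of the first reaction has five members, four carbons and one oxygen; the ring of the second reaction has three members, two carbons and one nitrogen.

The first reaction takes in a formate ester. Its chain has a terminal methyl group with carbon C2, a middle carbon bearing a hydroxyl group, and a methylene carbon bound to the ester oxygen. That oxygen carries the formyl group, whose carbon C11 holds the doubly bonded O4 and one hydrogen. H2 is one of the three hydrogens on C2. The other hydrogens sit on the middle carbon, the methylene carbon, the hydroxyl oxygen and C11. Between C2 and C11 the chain runs through three atoms: the middle carbon, the methylene carbon and the ester oxygen. C2-H2 breaks, and H2 moves onto O4, where O4-H2 forms. In the same step C2-C11 forms and closes the ring, and C11-O4 drops to a single bond. C2, H2, O4 and C11 are the reacting atoms, and at the transition state they form a ring of four atoms. The methyl carbon C2 ends as a methylene group of the ring. C11 ends as a ring carbon with a hydrogen, the former ester oxygen and a new hydroxyl group, O4 with the former H2 on it. The old hydroxyl group stays on its carbon, and the product holds two hydroxyl groups where the start held one. The level is ωB97M-V/def2-TZVP on geometries from B3LYP-D3(BJ)/def2-SVP in the gas phase throughout; each barrier is counted from the minimum at the reactant end of the path. A frequency calculation at B3LYP-D3(BJ)/def2-SVP gives the zero-point and thermal terms; the temperature is 298.15 K. The barrier of the first reaction, kind by kind, in kcal/mol: 87.3 (electronic energy), 83.2 (with zero-point energy), 82.6 (enthalpy), 84.2 (free energy, harmonic, 1 atm), 84.0 (free energy, low modes after Grimme, 1 M).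

The second reaction takes in a chain with a nitrogen at its centre. The nitrogen carries one hydrogen and links two carbons, C7 and C8. C8 bears a doubly bonded oxygen and the hydroxyl oxygen O1. That end of the chain is a carbamic acid group. C7 bears a methyl group and is doubly bonded to C3, and C3 carries a hydroxyl group and one hydrogen: that end is an enol. The hydrogens sit on the methyl group, the nitrogen, C3 and the two hydroxyl oxygens. C8-O1 breaks, and O1 moves onto C3, where C3-O1 forms; O1 keeps its hydrogen throughout. In the same step C8-C7 forms and closes the ring, and C7-C3 drops to a single bond. C8, O1, C3 and C7 are the reacting atoms, and at the transition state they form a ring of four atoms. Each of these bonds joins two heavy atoms. C8 ends in the ring as a carbonyl carbon bound to the nitrogen and C7. C7 ends with the methyl group and with C3 as a substituent outside the ring. C3 now bears two hydroxyl groups and one hydrogen. The barrier of the second reaction, kind by kind, in kcal/mol: 86.4 (electronic energy), 84.2 (with zero-point energy), 83.7 (enthalpy), 85.3 (free energy, harmonic, 1 atm), 84.9 (free energy, low modes after Grimme, 1 M). A move of the standard state from 1 atm to 1 M changes neither free-energy barrier: one species goes in and one saddle point comes out in each reaction. The low modes' treatment after Grimme moves the first reaction's barrier by -0.2 and the second's by -0.4 kcal/mol in the last step, apart from the standard state.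

Both reactants hold four carbons and three oxygens, and the second adds a nitrogen. In each drawing one carbon-carbon bond forms and closes the ring, and one double bond drops to a single bond: a carbon-oxygen double bond in the first reaction, a carbon-carbon double bond in the second. The atom that changes partners differs: a hydrogen passes from carbon to oxygen in the first reaction, a hydroxyl oxygen passes from carbon to carbon in the second. The first reaction ends with a hydroxyl group on a ring carbon, the second with a carbonyl group in its ring. For these two ring closures, in the first reaction a hydrogen is among the atoms whose bonds form or break, in the second reaction none is; both start from one molecule and end as one; the two are paired because their electronic barriers lie within 5.0 kcal/mol, their heavy atoms within three, they share no molecule and are not of one class. The two barriers lie within 1.0 kcal/mol of each other at both ends of the series, in electronic energy and in free energy (low modes after Grimme, 1 M). Step by step, the first reaction's barrier less the second's changes by -1.9 with zero-point energy, by -0.1 on the way to enthalpy, by 0.0 on the way to free energy and by +0.2 kcal/mol in the last step: together -1.8 kcal/mol, from +0.9 kcal/mol in electronic energy to -0.9 kcal/mol in free energy (low modes after Grimme, 1 M); a plus raises the first reaction's barrier against the second's. The largest of the four parts is that of zero-point energy; among pairs of this kind (a hydrogen at the changing bonds in one reaction alone; both from one molecule to one) chosen as this one is, computed alike, in which one step leads at all, it is that step in 74 of every 100. Adding zero-point energy moves the first reaction's barrier by -4.1 and the second reaction's by -2.2 kcal/mol: the first reaction's step is the lower. C2-H2 sits in the terminal methyl group, on the carbon next to the one that bears the hydroxyl group of the chain. The drawings show eight bonds to hydrogen at the start of the first reaction and seven at the start of the second. Above 2,500 cm-1 the first reaction has eight modes in the reactant and seven at the saddle point, the second seven and seven; in both the first count equals the number of bonds to hydrogen atoms; C2-H2, the one bond to hydrogen that breaks in the first reaction, stands beside one such mode that is missing at its saddle point; the second reaction has no bond to hydrogen that breaks and keeps every such mode. The first reaction's zero-point step has -4.4 from the modes above 2,500 cm-1 and +0.3 kcal/mol from all other modes together, the second's -0.1 and -2.1 kcal/mol: the part of the modes above 2,500 cm-1 is the lower in the first reaction. As in 79 of 100 pairs of this kind, the reaction with a hydrogen among the atoms whose bonds form or break has the lower zero-point step; this share is counted over all pairs of the kind, and asks only which zero-point step is the lower. The modes above 2,500 cm-1 are the stretches of the bonds to hydrogen; in the first reaction the hydrogen whose bond breaks has no such stretch at the saddle point, and that stretch's zero-point energy comes off the barrier; of the gap of 4.3 kcal/mol that the modes above 2,500 cm-1 put between the two zero-point steps, all other modes together close 2.4 kcal/mol again.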